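`CN(C)C(=O)c1ccc[c:9]([N+:4]#[C-:2])c1`

A: Start with the drawing. C9 is a ring carbon and carries N4, which in turn carries the terminal C2. N4 bears a formal plus charge and C2 a formal minus charge. A dimethylamide group sits on the same ring, two ring bonds away from C9. The step as drawn is `CN(C)C(=O)c1ccc[c:9]([N+:4]#[C-:2])c1>>CN(C)C(=O)c1ccc[c:9]([C:2]#[N:4])c1`.

B: Which bonds have to change?

A: C9-C2 forms and C9-N4 breaks. C2 and N4 stay bonded to each other on both sides, and the dimethylamide group keeps all its bonds as drawn. As drawn, from left to right, this step is a rearrangement of an isocyanide to a nitrile.

B: So the terminal carbon has to end up on the ring carbon, in the place the nitrogen held. How high is the saddle point between the two ends, and does it have one number or several?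

A: We need a convention for that. Unless something else is named, an energy here is an electronic energy at ωB97M-V/def2-TZVP on geometries from B3LYP-D3(BJ)/def2-SVP in the gas phase, and a barrier is counted from the reactant at its lowest located minimum. On those terms, the calculation finds a barrier in electronic energy above the reactant at its lowest located minimum at ωB97M-V/def2-TZVP//B3LYP-D3(BJ)/def2-SVP in the gas phase that comes to 37.1 kcal/mol.

B: Does the same saddle point carry other numbers if the geometries stay and only the energy is evaluated anew?

A: It does. With the saddle point and the minima on both sides kept as optimised at B3LYP-D3(BJ)/def2-SVP, the barrier in electronic energy above the reactant at its lowest located minimum in the gas phase comes to 42.1 kcal/mol at B3LYP-D3(BJ)/def2-SVP, 38.7 kcal/mol at B3LYP/6-31G(d), 38.3 kcal/mol at ωB97X-D/6-311+G(d,p), 42.1 kcal/mol at ωB97X-D/def2-SVP and 37.1 kcal/mol at ωB97M-V/def2-TZVP.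

B: Take them one by one, each set against the level that supplied the geometries.

A: Set against B3LYP-D3(BJ)/def2-SVP, B3LYP/6-31G(d)//B3LYP-D3(BJ)/def2-SVP lowers the barrier, counted from the reactant at its lowest located minimum, by 3.4 kcal/mol, both in electronic energy in the gas phase.

B: The next one?

A: Set against B3LYP-D3(BJ)/def2-SVP, ωB97X-D/6-311+G(d,p)//B3LYP-D3(BJ)/def2-SVP lowers the barrier, counted from the reactant at its lowest located minimum, by 3.8 kcal/mol, both in electronic energy in the gas phase.

B: And the third?

A: Set against B3LYP-D3(BJ)/def2-SVP, ωB97X-D/def2-SVP//B3LYP-D3(BJ)/def2-SVP moves the barrier, counted from the reactant at its lowest located minimum, by 0.0 kcal/mol, which counts as about the same, both in electronic energy in the gas phase.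

B: Where does the step lead, once the cyano group stands on C9?

A: With the cyano group in place, the calculation returns a -19.7 kcal/mol reaction energy in electronic energy between the minima at the two ends of the path at ωB97M-V/def2-TZVP//B3LYP-D3(BJ)/def2-SVP in the gas phase. The companion figure is a -19.3 kcal/mol reaction energy in electronic energy between the minima at the two ends of the path at B3LYP-D3(BJ)/def2-SVP in the gas phase.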